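Student: Looking only at the two drawn molecules, how high a barrier and what kind of transition state would one guess for this group transfer, and how does that guess stand against the calculation?

Tutor: Let us begin where the forecaster began. The forecaster pictured a single closed ring of six reacting atoms in which everything changes hands at once. To follow that thought you need the drawing in front of you, which is `[CH2:7]=[CH2:6].C=[C:3]([OH:2])[OH:9]>>C=[C:3]=[O:9].[CH3:7][CH2:6][OH:2]`. For the names, partner A is `C=[C:3]([OH:2])[OH:9]`, which bears O2, C3, H9 and O9, and partner B is `[CH2:7]=[CH2:6]`, which bears C6 and C7. Read the bonds off the structures. C7-H9 forms and C6-O2 forms, so the two carbons of the alkene pick up a hydrogen and a hydroxyl group. H9-O9 breaks and O2-C3 breaks, so the diol gives away both of these groups. What remains of it is `C=C=O`, and the alkene ends up as `CCO`.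

From there the forecaster reasoned toward a barrier. It thought that the alkene offers no polarization to help at either of its carbons, and it thought that the hydroxyl hydrogen on O9 is only mildly acidic. The forecaster expected the climb to be like that of ene-like steps on plain alkenes. It also judged that the bonds traded on either side should roughly balance in energy.

Next came the geometry. The forecaster expected the hydrogen to sit about midway between O9 and C7 at the saddle point, since it thought that proton transfers in such rings should look symmetric. For O2-C3 the forecaster reasoned that this bond would resist its loss, because the new cumulated product should only be stabilized once O9 has tightened onto C3. It therefore guessed a bond that would be stretched yet still interacting. With both bonds pictured as about midway through their change, and with the energies thought to balance, the forecaster concluded that the transition state should be central.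

Now to the calculation, geometry before energy. The saddle point shows C7-H9 at 1.26 Å and C6-O2 at 1.95 Å and H9-O9 at 1.41 Å and O2-C3 at 1.48 Å at the transition state. For a sense of where the two breaking bonds started, the calculation gives an H9-O9 distance of 0.98 Å at the reactant end of the path and an O2-C3 distance of 1.36 Å. To speak about how far each bond has changed we need a convention: bond orders are Wiberg bond orders in the IAO basis and charges are IAO charges, at B3LYP-D3(BJ)/def2-SVP. On the hydrogen's side of the ring, H9-O9 has made 66% of its change in bond order at the transition state, and C7-H9 has made 59% of its change in bond order. On the oxygen's side, C6-O2 has made 42% of its change in bond order, and O2-C3 has made 22% of its change in bond order. Over the ring as a whole, on average the four forming and breaking bonds stand at 47% of their change in bond order. As for the sequence, along the path H9-O9 changes before O2-C3, and the path has a single stage.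

Then the energies, which also need a convention: barriers are counted from the complex of the two partners; unless something else is named they are given in electronic energy, in the gas phase, at ωB97M-V/def2-TZVP//B3LYP-D3(BJ)/def2-SVP. The calculation gives a 47.4 kcal/mol barrier in electronic energy above the complex of the two partners at ωB97M-V/def2-TZVP//B3LYP-D3(BJ)/def2-SVP in the gas phase. From one end of the path to the other it gives a reaction energy of -8.0 kcal/mol in electronic energy between the minima at the two ends of the path at ωB97M-V/def2-TZVP//B3LYP-D3(BJ)/def2-SVP in the gas phase. At this level and between these minima, the step is more downhill than the rough balance that the forecaster had guessed.

That leaves the verdicts, item by item. On the height of the climb, the blind forecast of 44.0 kcal/mol for the barrier in electronic energy above the complex of the two partners at ωB97M-V/def2-TZVP//B3LYP-D3(BJ)/def2-SVP in the gas phase came out 3.4 kcal/mol too low. On the bond that holds the hydrogen, the blind forecast of 1.25 Å for H9-O9 at the transition state came out 0.16 Å too short. On the bond between the leaving hydroxyl oxygen and its carbon, the forecast of 1.90 Å for O2-C3 came out 0.42 Å too long. On the place of the saddle point along the path, the blind forecast that the transition state would be central holds: this is a central transition state.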